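Every bond stays in place across the steps treated here, and the structure at the start of each is drawn exactly as the structure at its end. Only the orientation of one ring system against another changes, about a single bond between aromatic carbons. The first example, `c1[cH:2][c:6](-[c:1]2[nH:8]nc3[c:4]2[cH:3]ccc3)[c:9](c(Cl)c1OCC(O)=O)[Cl:10]`, molecule A, links a benzene ring carrying adjacent chlorines and an oxyacetic acid chain to an indazole unit through C1-C6. The second, `[c:13]1(Cl)[c:11]([cH:14]ccc1C(=O)Nc1ccc(CNCCNC(=O)C)cn1)-[c:15]1[c:17]2c([C@@H](O)C[CH2:12]2)cc[cH:18]1`, molecule B, links a chlorinated benzamide ring to a hydroxylated indane unit through C15-C11. The step, each time, is a biaryl-type turn through the plane. Both axes share a common layout, with a fused bicyclic unit on one side and a chlorine-bearing benzene ring on the other. The origin of both energies and geometries is a neural network potential, OrbMol v2. The fused units differ in how they meet the axis: in molecule A, C1 lies in the nitrogen-containing ring of the indazole, whereas in molecule B, C15 lies in the benzene ring of the indane, whose saturated ring carries the hydroxyl group. The molecules differ in more than the groups beside the axis. Away from the axis, molecule A ends in a carboxylic acid joined through an ether oxygen, and its second chlorine sits on the ring carbon bearing neighbour to that oxygen. The amide nitrogen of molecule B bonds to a pyridine ring, which carries a methylene group leading through a secondary amine to an ethylene chain and an acetamide.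

Of the four atoms beside the axis of molecule A, N8 bears a hydrogen, C4 belongs to a fused ring, C2 bears a hydrogen and C9 bears a chlorine. Going through the plane brings C4 of molecule A past C2 and N8 past C9. The scale is gas-phase electronic energy, from the starting minimum. Passage over the top costs a barrier of 3.8 kcal/mol for molecule A. Each barrier comes from one starting conformer only. The end minus the start of molecule A comes to 0.0 kcal/mol, and the two count as level. The twist of one ring against the other of molecule A reads 0° at the top, against about 45° at the outset and about 45° at the finish. The dihedral angle C4-C1-C6-C9 of molecule A is 180° at the top. The hydrogen H3 sits on the benzene ring of the indazole, on the carbon bonded to C4. On the edge where C4 of molecule A faces C2, the closest contact at the top is H3···H2 at 1.80 Å. The hydrogen H8 sits on the ring nitrogen, and the chlorine Cl10 on the benzene ring across the axis. On the edge where N8 of molecule A faces C9, the closest contact at the top is H8···Cl10 at 2.23 Å. C1-C6 of molecule A goes from 1.47 Å at the outset to 1.48 Å at the top and to 1.47 Å at the finish. The angle N8-C1-C6 of molecule A moves from 125° through 124° at the top to 125°. The potential approximates ωB97M-V/def2-TZVPD. The same treatment applies to molecule B, whose axis carbon C11 lies in the chlorinated benzamide ring.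

Next to the axis of molecule B, C13 bears a chlorine, C14 bears a hydrogen, C17 belongs to a fused ring and C18 bears a hydrogen. At the top C17 of molecule B faces C14 and C18 faces C13. At the outset the twist about C15-C11 of molecule B is about 70°, at the top 3°, at the finish about 75°. The turn demands a climb of 16.5 kcal/mol to the saddle point for molecule B. Each molecule has one located saddle point here, and others may exist. The step of molecule B ends 1.3 kcal/mol above its start. The hydrogen H12 sits on the methylene carbon bonded to C17, in the saturated ring of the indane. On the edge where C17 of molecule B faces C14, the closest contact at the top is H12···H14 at 1.83 Å. The barrier of molecule B is 12.7 kcal/mol higher than that of molecule A.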